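A ring of four reacting atoms stands at the saddle point of the reaction `O=[CH:9][CH2:8]O.N[C:5](O)=[O:1]>>N[C:5](O)([O:1][CH:9]=O)[CH2:8]O`. Sorted by what happens to the bonds, this step stands with steps that start from two molecules, from a public data set, recomputed at one level, in which likewise a carbon-carbon bond forms, a carbon-oxygen bond forms, a carbon-carbon bond breaks and a carbon-oxygen double bond becomes a single bond. Membership goes by the changing bonds and by which of them share an atom, not by what else the molecules bear; the largest member has 10 non-hydrogen atoms. One reactant, `O=[CH:9][CH2:8]O`, is glycolaldehyde, a chain of two carbon atoms. C9 is its aldehyde carbon, with one hydrogen and a doubly bonded oxygen; C8 is a methylene carbon that bears a hydroxyl group. The other reactant, `N[C:5](=[O:1])O`, is carbamic acid. Its carbon, C5, bears an amino group and a hydroxyl group, and O1 is its carbonyl oxygen, doubly bonded to C5. In the aldehyde, C8-C9 breaks, which parts the methylene carbon from the aldehyde carbon. The methylene carbon binds to the carbon of the acid as C8-C5 forms, and the aldehyde carbon binds to the carbonyl oxygen of the acid as C9-O1 forms. C5-O1 drops to a single bond. In the product, `N[C:5](O)([CH2:8]O)[O:1][CH:9]=O`, C5 bears four groups: the amino group, the hydroxyl group, the hydroxymethyl group that C8 belongs to, and O1; O1 links it to C9, now the carbon of a formate ester group with its hydrogen and its doubly bonded oxygen. Measured from the separated molecules, the two barriers share one level, B3LYP-D3(BJ)/def2-SVP, which also gave geometries and harmonic frequencies; each gas counts as ideal, 1 atm, 298.15 K; in this class two molecules meet at the saddle point. To the electronic barrier are added the changes in zero-point energy and thermal enthalpy and the entropy term, which is minus the temperature times the change in entropy. In electronic energy the barrier is 62.9 kcal/mol, in free energy 77.2 kcal/mol: this step's correction comes to +14.3 kcal/mol. The entropy term alone comes to +14.5 kcal/mol: at the saddle point two molecules move as one unit, and free motion has turned into vibration. 72 steps counted for the class: a median correction of +13.2 kcal/mol, four in five between +11.1 kcal/mol and +15.2 kcal/mol; this step's correction lies inside that range. An estimate for a further step of the class: its electronic barrier and 13.2 kcal/mol on top, give or take 2.1 kcal/mol; at least four counted steps in five bear that out. Here: 62.9 kcal/mol plus 13.2 kcal/mol makes 76.1 kcal/mol, against 77.2 kcal/mol computed: 1.1 kcal/mol apart, inside the margin. This step's electronic barrier is better taken from ωB97M-V/def2-TZVP, which on the same geometries gives 69.9 kcal/mol.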